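I start with the drawn reaction: `c1c(O)c([c:4]c(c1)OC[CH:8]=[CH2:2])/C=N/NC(c1ccco1)=O>>[C@H:8]1(COc2[c:4]1c(c(O)cc2)/C=N/NC(=O)c1occc1)[CH2:2]`. C4 sits on the ring between two substituted carbons. One neighbour carries the allyl ether oxygen. The other neighbour carries the side chain that ends in the furan ring. A hydroxyl group stands on the ring carbon beside that side chain. C8 is the inner alkene carbon of the allyl group, and C2 is its terminal carbon. C4 is the radical centre as drawn.

Which bonds change? C8-C4 forms. C2-C8 becomes single. The change drawn is a closure of a five-membered ring by an aryl radical on an allyl group.

What would the structures alone suggest? The forecaster reasoned that the radical would be very reactive because its unpaired electron sat in an orbital rich in s character. It expected a strongly exothermic step, so it expected an early transition state with a low barrier and a long forming bond. The forecaster thought the main cost would be twisting the allyl chain to bring the alkene over the radical orbital. It reasoned that the side chain beside C4 would raise the barrier a little. The forecaster expected the forming bond to be slightly long for a radical addition to an alkene, shortened somewhat by the tether.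

Now the transition state. The calculation gives C8-C4 measuring 2.34 Å at the saddle point, with C2-C8 measuring 1.34 Å in the transition structure. The forecast of 2.30 Å for C8-C4 is 0.04 Å shorter than the calculated value. I compare the outer structures: C2-C8 measuring 1.32 Å at the start of the path, C2-C8 measuring 1.48 Å at the end of the path and C8-C4 measuring 1.52 Å at the path's product end.

Now the height. Barriers start from the minimum on the reactant side, as gas-phase electronic energy. The neural network potential OrbMol v2 produced energies and geometries. The step has a barrier of 1.5 kcal/mol. The blind forecast of 6.0 kcal/mol for the barrier lies 4.5 kcal/mol over the calculated value. The product side shows a -33.9 kcal/mol reaction energy from the first minimum to the last. One initial conformer stands behind the barrier. The potential approximates ωB97M-V in def2-TZVPD.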